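`O=[C:1]1[C:4](O)=[CH:3][NH:2]1`

Let me start with the bonds. N2-C1 breaks. That is the one bond cut in `O=[C:1]1[C:4](O)=[CH:3][NH:2]1`, and cutting it opens the ring. C1 carries the carbonyl oxygen and is joined to N2 and C4. C4 carries the hydroxyl group and is double-bonded to C3. C3 is joined to N2, which holds a hydrogen.

Now I shift the remaining bonds. C1-C4 rises to a double bond. C4-C3 drops to a single bond. N2-C3 rises to a double bond. I write the product: `[H]/[N:2]=[CH:3]/[C:4](O)=[C:1]=O`. C1 now holds two double bonds, one to its oxygen and one to C4. N2 keeps its hydrogen and is double-bonded to C3. No atom moves from one neighbour to another; the hydrogen stays on N2, the hydroxyl group stays on C4. Four bonds change, and one step covers them.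

At the saddle point the reacting atoms C1, N2, C3 and C4 form a ring of four atoms. I take that as the shape to keep in mind.

Now I need an energy, and I fix the convention: barriers are counted from the minimum at the reactant end of the path; unless something else is named they are given in electronic energy, in the gas phase, at B3LYP-D3(BJ)/def2-SVP. The saddle point and the minima on both sides were optimised at that level. Every other level is a single point on those geometries.

How high is the climb out of the closed reactant? The calculation gives a 13.3 kcal/mol barrier in electronic energy above the minimum at the reactant end of the path at B3LYP-D3(BJ)/def2-SVP in the gas phase. And where does the open product end up? The calculation gives a -1.1 kcal/mol reaction energy in electronic energy between the minima at the two ends of the path at B3LYP-D3(BJ)/def2-SVP in the gas phase.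

Next question: what does the number do when the level changes? I take the level closest in name and keep the basis set. The calculation gives a 13.5 kcal/mol barrier in electronic energy above the minimum at the reactant end of the path at B3LYP/def2-SVP//B3LYP-D3(BJ)/def2-SVP in the gas phase. Set against the geometry's own level, in electronic energy in the gas phase, the change from B3LYP-D3(BJ)/def2-SVP to B3LYP/def2-SVP//B3LYP-D3(BJ)/def2-SVP moves the barrier, counted from the minimum at the reactant end of the path, by 0.2 kcal/mol, which counts as about the same. For the two ends of the path the calculation gives a -1.0 kcal/mol reaction energy in electronic energy between the minima at the two ends of the path at B3LYP/def2-SVP//B3LYP-D3(BJ)/def2-SVP in the gas phase.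

Then the third level, which differs in both parts of its name. The calculation gives a 17.2 kcal/mol barrier in electronic energy above the minimum at the reactant end of the path at M06-2X/def2-TZVP//B3LYP-D3(BJ)/def2-SVP in the gas phase. For the two ends it gives a 0.3 kcal/mol reaction energy in electronic energy between the minima at the two ends of the path at M06-2X/def2-TZVP//B3LYP-D3(BJ)/def2-SVP in the gas phase. How does this barrier stand against the one I began with? Here, in electronic energy in the gas phase, the change from B3LYP-D3(BJ)/def2-SVP to M06-2X/def2-TZVP//B3LYP-D3(BJ)/def2-SVP raises the barrier, counted from the minimum at the reactant end of the path, by 3.9 kcal/mol.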